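`C[C:10](=[O:5])[C:3](c1ccco1)=[C:2]=[O:9].FC(F)(F)[CH:7]=[O:4]`

One group changes between our two reactions, and it stands on C3: it is 2-furyl in `CC(=O)C(=C=O)c1ccco1` and cyclobutyl in `CC(=O)C(=C=O)C1CCC1`. The partner is `O=CC(F)(F)F` in both. The 2-furyl group is a five-membered ring with an oxygen in it, and the cyclobutyl group is a four-membered ring of carbons. Let us write the 2-furyl reaction on the board with its labels: `C[C:10](=[O:5])[C:3](c1ccco1)=[C:2]=[O:9].FC(F)(F)[CH:7]=[O:4]>>C[C:10]1=[C:3](c2ccco2)[C:2](=[O:9])[O:4][C@@H:7](C(F)(F)F)[O:5]1`. The cyclobutyl reaction carries the same labels on the same atoms.

Where does the group stand relative to the reacting atoms? The product carries a six-membered ring. Walking round it, we meet C10, C3, C2, O4, C7 and O5. Two bonds form, O5-C7 and C2-O4. C3-C2 drops to a single bond, and C10-C3 rises to a double bond. O5-C10 and C7-O4 each drop to a single bond. C3 itself gains no bond and loses none as drawn, yet both of its neighbours in the ring are reacting atoms, and C2 is one end of a new bond. The group therefore sits on an atom whose bonds change order, right next to an atom that gains a bond.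

Three questions go up on the board. What does the swap do to the barrier? What happens to the two new bonds at the transition state? Where does each reaction end?

A word on the energies: the level is ωB97M-V/def2-TZVP//B3LYP-D3(BJ)/def2-SVP in the gas phase and the energies are given in electronic energy, unless something else is named; a barrier is counted from the separated molecules. Now we make the swap in the calculation: from the cyclobutyl member to the 2-furyl member the barrier in electronic energy above the separated molecules at ωB97M-V/def2-TZVP//B3LYP-D3(BJ)/def2-SVP in the gas phase goes down by 1.8 kcal/mol, from 5.0 kcal/mol to 3.2 kcal/mol.

On to the two transition states, with one more convention: charges are IAO charges and bond orders are Wiberg bond orders in the IAO basis, at B3LYP-D3(BJ)/def2-SVP. Placing them on the path, the transition state is early in both members.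

The group stands one atom away from C2. The bond to ask about now is C2-O4, and then O5-C7. How far has each come in each member, and what charges do the atoms at their ends carry? The two members are about the same in the share of its change in bond order that O5-C7 has made, the share of its change in bond order that C2-O4 has made, the charge on O5, the charge on C2, the charge on C7 and the charge on O4, all at the transition state.

Both reactions close the same ring. For the end of the step, the reaction energy in electronic energy between the separate, relaxed molecules of the two sides at ωB97M-V/def2-TZVP//B3LYP-D3(BJ)/def2-SVP in the gas phase for the 2-furyl member, -36.0 kcal/mol, is lower than that for the cyclobutyl member, -34.9 kcal/mol.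

The final entry on the board is the pair of barriers from the method that made the geometries. The barrier in electronic energy above the separated molecules at B3LYP-D3(BJ)/def2-SVP in the gas phase for the 2-furyl member, -0.5 kcal/mol, is lower than that for the cyclobutyl member, 0.6 kcal/mol.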